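Two bonds have to be made in `[CH:5]#[N+:6][NH-:9].CCC[CH:7]=[CH2:8]>>CCC[C@H:7]1[CH:5]=[N:6][NH:9][CH2:8]1`: C5-C7 and N9-C8, and none is broken outright. The step drawn here, read from left to right, is a 1,3-dipolar cycloaddition of a nitrile imine to an alkene. The nitrile imine `[CH:5]#[N+:6][NH-:9]` is a chain of C5, N6 and N9, neutral overall. C5 bears one hydrogen and is joined to N6 by a triple bond. N6 carries the formal positive charge and bears no hydrogen. N9 carries the formal negative charge, bears one hydrogen and is joined to N6 by a single bond. These two hydrogens are the only substituents of the chain. The alkene `CCC[CH:7]=[CH2:8]` has its double bond between C7 and C8. C7 bears one hydrogen and a propyl chain; C8 is the methylene end, with two hydrogens. The three carbons of the propyl chain carry no label, and no bond among them changes. The drawn reaction joins C5 to the propyl-bearing C7 and N9 to the methylene end C8. In the same step, C5-N6 drops to a double bond and C7-C8 drops to a single bond, while N6-N9 is drawn single on both sides of the arrow. At the saddle point the reacting atoms form a ring of five atoms. The product `CCC[C@H:7]1[CH:5]=[N:6][NH:9][CH2:8]1` contains a new five-membered ring of three carbons and two nitrogens. In it, C7 is a stereocentre drawn with one configuration and bears the propyl chain and one hydrogen, C5 bears its hydrogen, N9 bears its hydrogen, C8 is a ring methylene, and neither formal charge remains. Counted from the separated molecules: electronic energies, gas phase, geometries from B3LYP-D3(BJ)/def2-SVP throughout. +3.3 kcal/mol: by so much this step's barrier moves from B3LYP-D3(BJ)/def2-SVP, 5.9 kcal/mol, to ωB97M-V/def2-TZVP, 9.2 kcal/mol. Its class, 173 steps computed alike, has a median of +3.7 kcal/mol for that change, with eight of ten from +3.0 kcal/mol to +5.3 kcal/mol: this step lies inside that span. A next step of this class computed alike: its barrier at B3LYP-D3(BJ)/def2-SVP plus the class's median, give or take 1.6 kcal/mol, is what to expect at ωB97M-V/def2-TZVP: it held in eight of ten or more of these steps. Held against this step: the sum, 9.6 kcal/mol, lies 0.4 kcal/mol from the barrier at ωB97M-V/def2-TZVP, 9.2 kcal/mol: inside the allowance.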